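The bonds I have to deal with stand in this drawing: `C[CH2:9]/[CH:4]=[CH:1]\[CH:6]=[CH:7]/[C:10](c1ccccc1)=[CH2:5]>>C/[CH:9]=[CH:4]/[CH:1]=[CH:6]\[CH:7]=[C:10](\c1ccccc1)[CH3:5]`. H9-C9 breaks and H9-C5 forms. The step drawn here, read from left to right, is a [1,7]-sigmatropic hydrogen shift.

I read along the chain. C9 carries a methyl group and H9. C10 carries the phenyl ring, and C5 is its methylene end. C9-C4 rises to a double bond, C4-C1 drops to a single bond, C1-C6 rises to a double bond, C6-C7 drops to a single bond, C7-C10 rises to a double bond and C10-C5 drops to a single bond. So C5 ends up as a methyl group.

Now my questions. How high is the climb for H9 on its way from C9 to C5? And which number do I mean when I say the barrier? One saddle point can carry several, so I fix the convention. What follows is electronic energy at ωB97M-V/def2-TZVP on geometries from B3LYP-D3(BJ)/def2-SVP in the gas phase wherever nothing else is named, with each barrier counted from the reactant at its lowest located minimum. That is my base, and the calculation arrives at a barrier in electronic energy above the reactant at its lowest located minimum at ωB97M-V/def2-TZVP//B3LYP-D3(BJ)/def2-SVP in the gas phase that comes to 23.9 kcal/mol.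

I walk through the kinds of energy, one by one. With zero-point energy, the step has a barrier in electronic energy with zero-point energy above the reactant at its lowest located minimum at ωB97M-V/def2-TZVP//B3LYP-D3(BJ)/def2-SVP in the gas phase that comes to 21.1 kcal/mol. As enthalpy, I write down a barrier in enthalpy above the reactant at its lowest located minimum at ωB97M-V/def2-TZVP//B3LYP-D3(BJ)/def2-SVP in the gas phase that comes to 20.3 kcal/mol. Free energy comes next, and I note a barrier in free energy (harmonic, 1 atm) above the reactant at its lowest located minimum at ωB97M-V/def2-TZVP//B3LYP-D3(BJ)/def2-SVP in the gas phase that comes to 23.3 kcal/mol. Now I change the treatment of the low modes, and the calculation returns a barrier in free energy (low modes after Grimme, 1 atm) above the reactant at its lowest located minimum at ωB97M-V/def2-TZVP//B3LYP-D3(BJ)/def2-SVP in the gas phase that comes to 22.2 kcal/mol.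

The standard state of a dissolved species' free energy is the reference concentration at which that species is taken to stand when the free energy is quoted. I change the standard state and write a barrier in free energy (harmonic, 1 M) above the reactant at its lowest located minimum at ωB97M-V/def2-TZVP//B3LYP-D3(BJ)/def2-SVP in the gas phase that comes to 23.3 kcal/mol. With the low modes treated as before, I write a barrier in free energy (low modes after Grimme, 1 M) above the reactant at its lowest located minimum at ωB97M-V/def2-TZVP//B3LYP-D3(BJ)/def2-SVP in the gas phase that comes to 22.2 kcal/mol.

Next I hold the structures and vary the level. Keeping the structures of the saddle point and of the minima on both sides as B3LYP-D3(BJ)/def2-SVP gave them, the barrier in electronic energy above the reactant at its lowest located minimum in the gas phase is 16.9 kcal/mol at B3LYP-D3(BJ)/def2-SVP, 18.3 kcal/mol at B3LYP-D3(BJ)/6-31G(d), 21.7 kcal/mol at M06-2X/6-311+G(d,p) and 23.9 kcal/mol at ωB97M-V/def2-TZVP. I take the shifts one at a time. First, set against B3LYP-D3(BJ)/def2-SVP, B3LYP-D3(BJ)/6-31G(d)//B3LYP-D3(BJ)/def2-SVP raises the barrier, counted from the reactant at its lowest located minimum, by 1.4 kcal/mol, both in electronic energy in the gas phase. Then, set against B3LYP-D3(BJ)/def2-SVP, M06-2X/6-311+G(d,p)//B3LYP-D3(BJ)/def2-SVP raises the barrier, counted from the reactant at its lowest located minimum, by 4.8 kcal/mol, both in electronic energy in the gas phase.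

Continuum media come last: two media, two models each. I note that going from the gas phase to a conductor-like polarizable continuum model of acetonitrile at B3LYP-D3(BJ)/def2-SVP, in electronic energy, moves the barrier, counted from the reactant at its lowest located minimum, by 0.1 kcal/mol, which counts as about the same. Next, going from the gas phase to the SMD (solvation model based on density) continuum model of acetonitrile at B3LYP-D3(BJ)/def2-SVP, in electronic energy, moves the barrier, counted from the reactant at its lowest located minimum, by 0.2 kcal/mol, which counts as about the same. Turning to the second medium, going from the gas phase to a conductor-like polarizable continuum model of toluene at B3LYP-D3(BJ)/def2-SVP, in electronic energy, moves the barrier, counted from the reactant at its lowest located minimum, by 0.1 kcal/mol, which counts as about the same. Finally, going from the gas phase to the SMD (solvation model based on density) continuum model of toluene at B3LYP-D3(BJ)/def2-SVP, in electronic energy, moves the barrier, counted from the reactant at its lowest located minimum, by 0.2 kcal/mol, which counts as about the same.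

Now I look at where the step leads. The step shows a -3.5 kcal/mol reaction energy in electronic energy between the minima at the two ends of the path at B3LYP-D3(BJ)/def2-SVP in the gas phase. The path ends with a -1.9 kcal/mol reaction energy in electronic energy between the minima at the two ends of the path at ωB97M-V/def2-TZVP//B3LYP-D3(BJ)/def2-SVP in the gas phase.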